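`O=[C:1]=[CH:5]F.FC(F)[CH:7]=[O:8]>>O=[C:1]1[C@H:5](F)[C@@H:7](C(F)F)[O:8]1`

`O=[C:1]=[CH:5]Cl.FC(F)[CH:7]=[O:8]>>O=[C:1]1[C@H:5](Cl)[C@@H:7](C(F)F)[O:8]1`

Read from left to right, both reactions drawn here are of one class: each is a [2+2] cycloaddition of a ketene with a carbonyl compound to a beta-lactone.

Both reactions share one aldehyde, difluoroacetaldehyde, in which the carbonyl carbon C7 is double-bonded to O8 and carries a hydrogen and a difluoromethyl group. Both also share the ketene core: the central carbon C1 is double-bonded to an unlabelled oxygen and to C5, and C5 carries one hydrogen. In each reaction, two bonds form, C5-C7 and C1-O8. C5-C1 drops to a single bond, and C7-O8 drops to a single bond. The one group that is changed sits directly on C5, an atom that gains a bond: it is a fluorine in the fluoro member and a chlorine in the chloro member. Each product is a beta-lactone. Its four-membered ring holds three carbons and one oxygen. In this ring, C1 keeps its unlabelled oxygen as a carbonyl group, and C7 keeps the difluoromethyl group.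

Either member's barrier starts from the separated molecules; no structure is optimised anew for either level: the geometries are those of B3LYP-D3(BJ)/def2-SVP; gaps of 1.0 kcal/mol or less are left uncalled; all barriers here are electronic energies in the gas phase. At B3LYP-D3(BJ)/def2-SVP the barrier is 7.1 kcal/mol for the fluoro member and 11.9 kcal/mol for the chloro member: the fluoro member has the lower one, by 4.8 kcal/mol. At B3LYP-D3(BJ)/def2-TZVP one finds a barrier of 10.1 kcal/mol for the fluoro member and of 15.1 kcal/mol for the chloro member; between the two lies a gap of 5.0 kcal/mol, the fluoro member being the lower. Between B3LYP-D3(BJ)/def2-SVP and B3LYP-D3(BJ)/def2-TZVP the two barriers move by +3.0 kcal/mol (the fluoro member) and +3.2 kcal/mol (the chloro member); the gap between the two, counted as the chloro member's barrier less the fluoro member's, changes from +4.8 kcal/mol to +5.0 kcal/mol, by 0.2 kcal/mol. With 461 pairs of 357 reactions of this class counted, the same change of level moves a barrier by 2.8 kcal/mol in the median and a pair's gap by 0.4 kcal/mol, sizes without sign; eight of ten gaps move by 0.8 kcal/mol or less; counted over the 338 pairs whose gap is called at B3LYP-D3(BJ)/def2-SVP: the same order at B3LYP-D3(BJ)/def2-TZVP in 323, the other order in none, too close to call in 15; this pair is among those counted. If a further pair of this class is in question, the gap at B3LYP-D3(BJ)/def2-TZVP is usually found within 0.8 kcal/mol of the gap at B3LYP-D3(BJ)/def2-SVP; against a gap's 0.4 kcal/mol, a barrier's own median move is 2.8 kcal/mol: twice as much or more; none of these numbers says how accurate either level is. With 0.2 kcal/mol, the move of this pair's gap lies within the 0.8 kcal/mol that eight of ten keep; the pair's order holds: the fluoro member has the lower barrier at B3LYP-D3(BJ)/def2-SVP and at B3LYP-D3(BJ)/def2-TZVP.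

How often such an estimate holds was counted on some computed cases of the class; for further cases it may hold less often.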